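`[cH:5]1[cH:2][n:3][n:1][cH:8][n:10]1.CC(C)(C)[CH:11]=[CH2:9]`

Notes to self on this step. Two bonds have to be made, C2-C9 and C8-C11, and the drawn structures show nothing that has to be broken outright. Everything else is a change of bond order along the way.

The partners are the azine `[cH:5]1[cH:2][n:3][n:1][cH:8][n:10]1`, a six-membered ring running C5, C2, N3, N1, C8, N10, and the alkene `CC(C)(C)[CH:11]=[CH2:9]`, in which C9 is the terminal methylene carbon and C11 is the carbon that carries the tert-butyl group.

The step drawn here, read from left to right, is a Diels-Alder reaction of an azine with an alkene.

Reading the labels: C2 and C8 stand opposite each other in the ring, with N3 and N1 between them on one side and C5 and N10 between them on the other. C9 goes to C2, and C11 goes to C8.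

The product is `CC(C)(C)[C@H:11]1[C@@H:8]2[N:1]=[N:3][C@@H:2]([CH:5]=[N:10]2)[CH2:9]1`. It is a bicycle with C2 and C8 as bridgeheads and three bridges of two atoms each: N3 and N1, C5 and N10, C9 and C11. Any two bridges plus the bridgeheads make a six-membered ring. The tert-butyl group stands on C11, next to C8, and C9 is now a methylene group next to C2.

Drawn bond by bond, N3-N1 rises to a double bond, and C5-N10 rises to a double bond as well. C9-C11 drops to a single bond. In the old ring, C2-N3, N1-C8, C5-C2 and C8-N10 each drop to a single bond.

What is open? Where on the path does the transition state lie? Do C2-C9 and C8-C11 change together or one after the other? How high is the climb, and where does the product end lie relative to the complex?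

Conventions for everything below: unless something else is named, an energy here is an electronic energy at B3LYP-D3(BJ)/def2-SVP in the gas phase, and a barrier is counted from the complex of the two partners. Bond orders are Wiberg bond orders in the IAO basis and charges are IAO charges.

Now walk the path from the reactant end. The things to watch are the two gaps between the alkene carbons and the ring carbons, and the energy beside them.

1% into the stretch of the path in which the bonds change, the electronic energy at B3LYP-D3(BJ)/def2-SVP in the gas phase stands at 10.2 kcal/mol above the complex of the two partners; C2-C9 is 2.64 Å long (bond order 0.05), C8-C11 is 2.67 Å long (0.05).

Next, the top of the climb. Where on the path does it come?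

The transition state comes at 54% of the stretch of the path in which the bonds change. Going by the bonds, judged by how far the bond changes have come, the transition state is central.

Now the same two gaps and their bond orders at that spot, with the energy beside them.

54% into the stretch of the path in which the bonds change, the electronic energy at B3LYP-D3(BJ)/def2-SVP in the gas phase stands at 23.1 kcal/mol above the complex of the two partners; C2-C9 is 2.11 Å long (bond order 0.42), C8-C11 is 2.18 Å long (0.38). At 54% of that stretch the path is not yet at its end: the energy there lies 32.7 kcal/mol above the minimum at the product end of the path. The step as a whole has a -9.6 kcal/mol reaction energy in electronic energy between the minima at the two ends of the path at B3LYP-D3(BJ)/def2-SVP in the gas phase.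

So how high is the top of the climb? The calculation finds a barrier of 23.1 kcal/mol in electronic energy above the complex of the two partners at B3LYP-D3(BJ)/def2-SVP in the gas phase. Beside it stands a barrier of 25.5 kcal/mol in electronic energy above the complex of the two partners at ωB97M-V/def2-TZVP//B3LYP-D3(BJ)/def2-SVP in the gas phase.

Back to the two new bonds: together, or one after the other?

C2-C9 and C8-C11 are about equally far along at the transition state.

And how many stages does the path have?

Along the path the bonds change in one stage.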